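A: What the forecaster could see was the drawn reactant `C[C:3]1=[C:4](C)[CH2:9][CH2:7]1`, the drawn product `C=C(C)C(=C)C`, the list of bonds that change, and the method. What it could not see was any number of the calculation.

B: Then start with the drawing. What is there to read?

A: The reactant is a ring of four carbons. C3 and C4 share the double bond, and each carries a methyl group. C9 and C7 are the two methylene carbons, joined to each other. The product is an open chain with methylene ends.

B: And the changes?

A: C9-C7 breaks. C9-C4 rises to a double bond, C7-C3 rises to a double bond, and C4-C3 drops to a single bond. The labelled reaction is `C[C:3]1=[C:4](C)[CH2:9][CH2:7]1>>C[C:3]([C:4](C)=[CH2:9])=[CH2:7]`.

B: How did the forecaster get from there to a barrier?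

A: The forecaster reasoned that a strong single bond would have to stretch a good way before the new conjugation could pay anything back. It thought the methyl groups would mostly stabilise the double bond of the reactant, so that they should push the barrier up a little.

B: And the geometry of the saddle point?

A: The forecaster expected the breaking bond to be stretched past an ordinary single bond but still short of separation. It reasoned that bond breaking and the building of the new double bonds would run in parallel. With an energy release that it judged to be moderate, the saddle point should then lie in the middle of the path.

B: Good. Now the calculation, geometry before energy. What is the breaking bond like?

A: The optimised ring starts with a C9-C7 distance of 1.57 Å at the reactant end of the path. The saddle point, where the reacting atoms form a ring of four atoms, has a C9-C7 distance of 2.16 Å at the transition state. On that length, the forecast of 2.14 Å for C9-C7 was 0.02 Å too short, which counts as a hit.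

B: How much bonding remains across that gap? Define your terms.

A: Here by bond order is meant the Wiberg bond order in the IAO basis, by charge the IAO charge, at B3LYP-D3(BJ)/def2-SVP. The computed saddle point keeps a C9-C7 bond order of 0.62 at the transition state, and C9-C7 has covered 41% of the way to its product bond order.

B: The other three bonds?

A: The two flanks show a C9-C4 bond order of 1.36 and a C7-C3 bond order of 1.36, beside a C4-C3 bond order of 1.50. Also, along the path the bonds change in one stage.

B: Where does that put the saddle point on the path?

A: The blind forecast that the transition state would be central holds: the saddle point is central.

B: Then the energies. State the convention.

A: Throughout, energies are given in electronic energy at ωB97M-V/def2-TZVP//B3LYP-D3(BJ)/def2-SVP in the gas phase, unless something else is named, and a barrier is counted from the minimum at the reactant end of the path. Between its two ends the ring opening has a reaction energy of -3.1 kcal/mol in electronic energy between the minima at the two ends of the path at ωB97M-V/def2-TZVP//B3LYP-D3(BJ)/def2-SVP in the gas phase.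

B: And the climb?

A: The calculation finds a barrier of 39.8 kcal/mol in electronic energy above the minimum at the reactant end of the path at ωB97M-V/def2-TZVP//B3LYP-D3(BJ)/def2-SVP in the gas phase.

B: Against the number put down in advance?

A: For this height, the blind forecast of 36.0 kcal/mol for the barrier in electronic energy above the minimum at the reactant end of the path at ωB97M-V/def2-TZVP//B3LYP-D3(BJ)/def2-SVP in the gas phase was 3.8 kcal/mol too low.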